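Two methyl groups, a cyanoacetyl group and a trifluoromethyl group sit on or next to the reacting atoms of `C/[N:4]=[N+:1](\C)[N-:7]C(=O)CC#N.FC(F)(F)[C:8]#[CH:6]>>C[N:4]1[N:1](C)[N:7](C(=O)CC#N)[C:8](C(F)(F)F)=[CH:6]1`.

The step drawn here, read from left to right, is a 1,3-dipolar cycloaddition of an azimine to an alkyne.

What is the azimine as drawn? It is an open chain of three nitrogens, N4, N1 and N7, with N1 in the middle. N4 carries a methyl group and is joined to N1 by a double bond. N1 carries the second methyl group and a formal positive charge. N7 is joined to N1 by a single bond and carries a formal negative charge. The carbonyl carbon of the cyanoacetyl group is bonded to N7, and a methylene group links that carbonyl carbon to the cyano group.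

What is the alkyne as drawn? It is a three-carbon molecule with a triple bond between C6 and C8. C6 is the terminal carbon and bears one hydrogen. C8 bears the trifluoromethyl group, whose three fluorines all stand on the one carbon bonded to C8.

Which atoms become bonded? Two bonds form, both from an end of the nitrogen chain to a carbon of the alkyne. N4-C6 joins the methyl-bearing nitrogen to the hydrogen-bearing carbon. N7-C8 joins the acylated nitrogen to the carbon with the trifluoromethyl group. At the saddle point the reacting atoms form a ring of five atoms.

What happens to the bonds already present? N4-N1 drops to a single bond and C6-C8 drops to a double bond. Nothing breaks.

What is new in the product? It holds a five-membered ring of three nitrogens and two carbons, drawn without formal charges, with C6 and C8 as its double bond. N4 and N1 each bear a methyl group, N7 the cyanoacetyl group, C8 the trifluoromethyl group and C6 its hydrogen.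

In this class two molecules meet at the saddle point; level, geometries and harmonic frequencies: B3LYP-D3(BJ)/def2-SVP; ideal gases, 298.15 K, 1 atm each; barriers count from the separated molecules.

From electronic to Gibbs free energy a barrier adds three changes: zero-point energy, thermal enthalpy, and entropy times minus the temperature.

In electronic energy 5.1 kcal/mol, in free energy 17.7 kcal/mol: this reaction's correction comes to +12.6 kcal/mol.

By itself the entropy term is +12.1 kcal/mol: two molecules that moved freely are one unit at the saddle point, and that motion is now vibration.

338 reactions counted for the class: a median correction of +13.7 kcal/mol, four in five between +12.1 kcal/mol and +14.7 kcal/mol; here it lies inside that range.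

For a further reaction of the class: its electronic barrier plus 13.7 kcal/mol, margin 1.6 kcal/mol: enough in at least four of five counted reactions.

For this reaction the sum is 18.8 kcal/mol, the computed barrier 17.7 kcal/mol: a gap of 1.1 kcal/mol, inside the margin.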